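What would somebody think on seeing only the drawn structures? The forecaster pictured the formyl carbon moving from nitrogen to the ring carbon as a shift through a cramped cyclic array. It reasoned that such a shift should be costly by nature, because the orbitals would overlap poorly in so tight a space. The forecaster argued that opening the small ring should give some of that cost back. It thought that positive character growing on the carbon between oxygen and nitrogen would be steadied by both neighbours. It also reasoned that the other ring carbon should turn nucleophilic and attack the formyl carbon. Weighing these against each other, the forecaster expected a barrier that could still be climbed. The forecaster guessed equal lengths for the new carbon-carbon bond and for the carbon-carbon bond of the ring, and it judged the transition state to be central.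

What do the structures themselves settle? The reactant is `C[CH:3]1O[C:7]1(C)[NH:1][CH:9]=O`, a three-membered ring of C3, C7 and an oxygen, with the formamide nitrogen N1 on C7. The product is `[H]/[N:1]=[C:7](/C)O[CH:3](C)[CH:9]=O`. C3-C9 forms. C7-C3 breaks, and N1-C9 breaks. C7-N1 rises to a double bond. The oxygen keeps both of its carbon neighbours throughout. The reacting atoms N1, C7, C3 and C9 close a ring of four atoms at the transition state.

The first thing that has to be known is the geometry of that ring. For the new bond, the optimised saddle point shows a C3-C9 distance of 2.04 Å at the transition state, against a C3-C9 distance of 1.53 Å at the product end of the path. The blind forecast of 2.05 Å for C3-C9 at the transition state was 0.01 Å too long, which counts as a hit. And the ring bond that opens? It starts from a C7-C3 distance of 1.48 Å at the reactant end of the path, and the stretched contact is a C7-C3 distance of 1.88 Å at the transition state. On this second distance: the forecast of 2.05 Å for C7-C3 was 0.17 Å too long. The third contact, on which nothing was staked, is an N1-C9 distance of 1.72 Å.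

Lengths alone do not say how far a bond has changed, and that calls for bond orders. A convention is needed here: charges are IAO charges and bond orders are Wiberg bond orders in the IAO basis, at B3LYP-D3(BJ)/def2-SVP. By that count, C7-C3 has made 69% of its change in bond order at the transition state, while C3-C9 has made 45% of its change in bond order. For the bond to nitrogen, N1-C9 has made 53% of its change in bond order. Across the set, the three forming and breaking bonds have made 56% of their change in bond order on average. As to where the saddle point lies on the path, the blind forecast that the transition state would be central holds: the transition state is central.

How high is the climb? Before any energy its terms must be fixed: unless something else is named, an energy here is an electronic energy at ωB97M-V/def2-TZVP on geometries from B3LYP-D3(BJ)/def2-SVP in the gas phase, and a barrier is counted from the minimum at the reactant end of the path. The two ends of the path differ by a reaction energy of 3.9 kcal/mol in electronic energy between the minima at the two ends of the path at ωB97M-V/def2-TZVP//B3LYP-D3(BJ)/def2-SVP in the gas phase. Between them the calculation finds a 76.9 kcal/mol barrier in electronic energy above the minimum at the reactant end of the path at ωB97M-V/def2-TZVP//B3LYP-D3(BJ)/def2-SVP in the gas phase. Set against that height, the blind forecast of 39.0 kcal/mol for the barrier in electronic energy above the minimum at the reactant end of the path at ωB97M-V/def2-TZVP//B3LYP-D3(BJ)/def2-SVP in the gas phase was 37.9 kcal/mol too low.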